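The starting molecule is a guanidine whose methylated nitrogen carries a two-carbon arm ending in a primary amine and a methyl group; the product is an open-chain imine joined to a carbon bearing two amino groups and a methyl group.

`[H]/[N:6]=[C:4](/N)N(C)C[CH:8]([NH2:7])[CH3:9]>>[H]/[N:7]=[CH:8]/CN(C)[C:4](N)([NH2:6])[CH3:9]`

In the drawing C9-C4 and N6-H7 form, C8-C9 and N7-H7 break, and the reacting atoms make a ring of six atoms at the transition state.

Bond by bond, the Wiberg order (IAO basis, at B3LYP-D3(BJ)/def2-SVP) at the reactant end of the path, then at the transition state, then at the product end: C9-C4 0.00, 0.25, 0.97; N6-H7 0.01, 0.74, 0.90; C8-C9 1.00, 0.42, 0.00; N7-H7 0.91, 0.16, 0.02; C8-N7 1.02, 1.59, 1.97; C4-N6 1.70, 1.12, 1.03.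

N7-H7 is the N-H bond of the primary amine on the side arm, and C9-C4 is the new bond from the methyl carbon to the central carbon of the guanidine; of the bonds that form or break, N7-H7, which breaks, has come furthest at the transition state, 85% of its change in bond order, and C9-C4, which forms, least, 25%.

The transition state has a single imaginary frequency of 444i cm-1; of the stretching of the four forming and breaking bonds in that mode C8-C9 makes up the largest share, 48%.

The IAO charges on the named atoms, at B3LYP-D3(BJ)/def2-SVP, in e, again at the reactant end of the path, the transition state and the product end: C9 -0.40, -0.62, -0.41; C8 0.01, 0.04, 0.04; N7 -0.56, -0.55, -0.43; H7 0.23, 0.26, 0.24; N6 -0.59, -0.57, -0.56; C4 0.33, 0.40, 0.33.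

C9 is the methyl carbon, attached to C8 beside the amine in the starting molecule and attached to C4 in the product. The calculation shows that at the transition state C9 is more negative than at the reactant end of the path, by 0.22 e, and than at the product end, by 0.21 e.

Taken together, the named atoms bear more charge, whatever its sign, at the transition state than at either end of the path.

The Wiberg orders of an atom's own changing bonds, summed at the reactant end of the path, then at the transition state, then at the product end: C9 (C9-C4 and C8-C9): 1.00, 0.67, 0.97, with its lowest value at the transition state.

Of every 100 named atoms, in the steps computed for this set as this one was, that have two or more changing bonds and are more negative at the transition state than at either end of the path, the sum of these bonds' orders is lowest at the transition state, by 0.10 or more against both ends, in 95, neither lowest nor highest by that much in 5, and highest in 0; C9 is one of the 95 with the lowest sum at the transition state.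

For moving the methyl group from the arm onto the guanidine carbon, with the amine hydrogen H7 passing to N6 in the same step, the computed cost is an 85.9 kcal/mol barrier in electronic energy above the minimum at the reactant end of the path at ωB97M-V/def2-TZVP//B3LYP-D3(BJ)/def2-SVP in the gas phase.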